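Let us write the step on the board: `CC(C)(O)/C=C/C1=CC(=O)[C@](C)([OH:1])CC1=O.Cn1cc[n+:9]([C:7](C)=O)c1.C[C:2](=O)[O-:6]>>CC(C)(O)/C=C/C1=CC(=O)[C@](C)([O:1][C:7](C)=O)CC1=O.C[C:2](=O)[OH:6].Cn1cc[n:9]c1`.

The forecaster pictured acetate held to the cation by charge attraction and tightly bound in the gas phase. The forecaster had the drawings, the bonds that change, the method and the questions, and no number. The change drawn is an acyl transfer from an acyl imidazolium ion to an alcohol, with a carboxylate taking the proton.

On the barrier, the forecaster reasoned that the acyl imidazolium should be a very strong acylating agent, since it would release a neutral leaving group and its carbonyl carbon should be strongly electrophilic. The forecaster argued that these features should pull the barrier down. Against this, the forecaster judged that a tertiary oxygen flanked by a methyl group and the ring would approach C7 with more difficulty. The neighbouring ketone should also slightly weaken its nucleophilicity. The forecaster reasoned that the ion pair would have to reorganise to keep acetate on the hydroxyl proton while O1 reaches C7. The forecaster expected this to cost some of the binding attraction. From these opposing arguments the forecaster concluded with a single figure for the barrier.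

At the transition state the forecaster expected the addition of O1 to C7 to be coupled to removal of the proton. The forecaster reasoned that an alcohol on its own would be much less acidic than acetic acid, but that O1 should become strongly acidic as it bonds to the cationic acyl carbon. The forecaster judged acetate in the gas phase to be a powerful base as well. The forecaster concluded that H1 should stand nearer O6 than O1 in the transition state, shared between the two oxygens and short of complete transfer. For each of the two bonds to H1 the forecaster guessed one length.

Now we turn to the calculation. The source of both energies and geometries is a neural network potential, OrbMol v2. The potential was trained to match ωB97M-V/def2-TZVPD. The electronic energies were corrected by a small network trained on like steps at the potential's target DFT level. Gas-phase electronic energy is meant, measured from the path's first minimum; in that minimum the molecules lie together as one complex.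

How high does the saddle point stand? The computation shows a 6.1 kcal/mol barrier, and the blind guess of 16.0 kcal/mol for the barrier lies 9.9 kcal/mol over the calculated value. For the whole step we write down a -14.8 kcal/mol reaction energy between the minima at either end, the products staying together as one complex. Only one starting arrangement and conformer of the partners was followed.

Let us look at the acetyl carbon. The reactant has a C7-N9 length of 1.46 Å at the path's start, and the saddle point has C7-N9 of length 1.51 Å in the transition structure. On the oxygen side, the saddle point has an O1-C7 length of 2.00 Å at the saddle point, and the product has an O1-C7 length of 1.36 Å at the end of the path.

We add bond orders to the board, and Wiberg bond orders come from GFN2-xTB. The saddle point shows O1-C7 with a bond order of 0.31 in the transition structure and C7-N9 with a bond order of 0.84. On the acetate, the saddle point shows C2-O6 with a bond order of 1.25. For the proton, the same picture has O1-H1 with a bond order of 0.17 and H1-O6 with a bond order of 0.66.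

We now write H1 between its two oxygens. The reactant has O1-H1 measuring 1.03 Å at the reactant end, and the saddle point has O1-H1 measuring 1.47 Å at the saddle. The guess of 1.32 Å for O1-H1 is 0.15 Å shorter than the calculated value. On the acetate side, the product has H1-O6 at 0.98 Å at the path's end, and the saddle point has an H1-O6 length of 1.05 Å at the saddle point. The guess of 1.12 Å for H1-O6 is 0.07 Å longer than the calculated value. Zero-point energy is not part of the electronic energies, while a hydrogen moves in this step. The path ends with the imidazole off the carbon, and a shallow adduct in between cannot be ruled out at the reference level.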